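`C[C:9](=O)[O:3]/[CH:6]=[CH:7]\[C:1](c1ccccn1)=[O:2]>>C[C:9](=O)[O:2]/[C:1](c1ccccn1)=[CH:7]\[CH:6]=[O:3]`

`C[C:9](=O)[O:3]/[CH:6]=[CH:7]\[C:1](c1cccc(Cl)c1)=[O:2]>>C[C:9](=O)[O:2]/[C:1](c1cccc(Cl)c1)=[CH:7]\[CH:6]=[O:3]`

Taken from left to right as drawn, the one reaction is a 1,5-shift of an acyl group between the two oxygens of an enol ester of a 1,3-dicarbonyl compound and so is the other.

One group separates the two reactions: the 2-pyridyl member has a 2-pyridyl ring on C1, and the 3-chlorophenyl member has a 3-chlorophenyl ring there. In the 2-pyridyl ring, a nitrogen stands next to the ring carbon bonded to C1. In the 3-chlorophenyl ring, all six ring atoms are carbon, and one ring carbon lies between the carbon bearing the chlorine and the carbon bonded to C1.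

On the left-hand side of each reaction stands an enol ester that is also a ketone: an acetyl group on O3, O3 on the alkene carbon C6, a double bond from C6 to C7, and C7 bonded to the ketone carbon C1, which carries O2. On the right-hand side, the acetyl group is bonded to O2, O2 is bonded to the alkene carbon C1, a double bond joins C1 and C7, and C6 is an aldehyde carbon carrying O3.

In both members, O2-C9 forms and O3-C9 breaks. C1-C7 rises to a double bond, and C6-O3 rises to a double bond. O2-C1 drops to a single bond, and C7-C6 drops to a single bond.

On both sides, the changed ring sits directly on C1, an atom whose bonds change. From the ring, the path to C9 runs through C1, C7, C6 and O3 on the left-hand side, and through C1 and O2 on the right-hand side.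

Reactants and products keep the structures optimised at B3LYP-D3(BJ)/def2-SVP, at whichever level their energy is computed; both reaction energies are defined alike: the difference between the reactant and the product, each at its lowest located minimum, with the left-hand side subtracted; which member has the lower, that is the more negative, reaction energy is said only for differences above 1.0 kcal/mol; the reaction energies compared are electronic ones, for the gas phase.

For the reaction energy at B3LYP/def2-SVP the calculation returns 4.2 kcal/mol for the 2-pyridyl member and 2.3 kcal/mol for the 3-chlorophenyl member: a difference of 1.9 kcal/mol, and the 3-chlorophenyl member lies lower.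

At B3LYP-D3(BJ)/def2-SVP the reaction energy of the 2-pyridyl member is 2.0 kcal/mol and that of the 3-chlorophenyl member 2.5 kcal/mol: a difference of 0.5 kcal/mol, too close to call.

Run the 3-chlorophenyl member's reaction forwards and the 2-pyridyl member's backwards, on paper: the energy of that exchange is the 3-chlorophenyl member's reaction energy less the 2-pyridyl member's.

The step from B3LYP/def2-SVP to B3LYP-D3(BJ)/def2-SVP changes the reaction energy of the 2-pyridyl member by -2.2 kcal/mol and that of the 3-chlorophenyl member by +0.2 kcal/mol; with its sign, the difference is -1.9 kcal/mol before and +0.5 kcal/mol after the change, 2.4 kcal/mol apart.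

For 311 pairs from 235 reactions of the class, one reaction energy shifts by 0.6 kcal/mol and a pair's difference by 0.3 kcal/mol (median sizes); in eight pairs out of ten the difference changes by 1.0 kcal/mol at most; for the 104 pairs that can be ranked at B3LYP/def2-SVP, the ranking at B3LYP-D3(BJ)/def2-SVP is the same in 61, reversed in 2 and too close to call in 41; that count includes this pair.

In the case of one more pair from this class, carry the difference at B3LYP/def2-SVP over unchanged; eight times out of ten the difference at B3LYP-D3(BJ)/def2-SVP lies within 1.0 kcal/mol of that; the lower member stays the lower in 61 of 104 pairs that can be ranked; the 0.3 kcal/mol of a difference compares with 0.6 kcal/mol for a reaction energy on its own: at least double; whether either level is right in itself, these counts do not say.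

For this pair the rule is off by 2.4 kcal/mol, a miss outside the 1.0 kcal/mol that covers eight pairs in ten; at B3LYP/def2-SVP the lower reaction energy belongs to the 3-chlorophenyl member; at B3LYP-D3(BJ)/def2-SVP the call is too close.

How often such an estimate holds was counted on some computed cases of the class; for further cases it may hold less often.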